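You ask: when `O=[S:7]1(=O)[CH2:8][CH:9]=[CH:3][CH2:5]1` comes apart into `O=S=O` and `C=CC=C`, which number is "the barrier"?

Let us start with the bonds. C8-S7 breaks and C5-S7 breaks. Both of these bonds belong to S7, which departs as `O=S=O`. In the carbon frame, C8-C9 rises to a double bond, C3-C5 rises to a double bond, and C9-C3 drops to a single bond. The starting molecule is a five-membered ring with one sulfur atom and four carbon atoms, and those four carbons end up as an open chain. One molecule goes in and two come out.

Between these structures lies a saddle point. How high is it? Is that height one number, or does it depend on the kind of energy we quote? And from which point do we count it? We will take these in turn, beginning with the plainest quantity.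

Here is the convention we start from: the level is ωB97M-V/def2-TZVP//B3LYP-D3(BJ)/def2-SVP in the gas phase and the energies are given in electronic energy, unless something else is named; a barrier is counted from the reactant at its lowest located minimum. For the step from `O=S1(=O)CC=CC1` to the two products, the calculation gives a 33.4 kcal/mol barrier in electronic energy above the reactant at its lowest located minimum at ωB97M-V/def2-TZVP//B3LYP-D3(BJ)/def2-SVP in the gas phase. Everything else in this answer starts from that value, and we now bring in one term at a time.

The vibrations enter next. Going from electronic energy to electronic energy with zero-point energy at B3LYP-D3(BJ)/def2-SVP in the gas phase lowers the barrier, counted from the reactant at its lowest located minimum, by 1.9 kcal/mol. The quantity to quote is then a 31.5 kcal/mol barrier in electronic energy with zero-point energy above the reactant at its lowest located minimum at ωB97M-V/def2-TZVP//B3LYP-D3(BJ)/def2-SVP in the gas phase. Thermal terms come in with the enthalpy, where the count arrives at a 31.9 kcal/mol barrier in enthalpy above the reactant at its lowest located minimum at ωB97M-V/def2-TZVP//B3LYP-D3(BJ)/def2-SVP in the gas phase.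

The free energy of activation is the difference in free energy between the transition state and the reactant, the quantity that enters the rate constant of a step. For our ring, the harmonic treatment yields a 30.7 kcal/mol barrier in free energy (harmonic, 1 atm) above the reactant at its lowest located minimum at ωB97M-V/def2-TZVP//B3LYP-D3(BJ)/def2-SVP in the gas phase. Handling the low modes by a different recipe brings us to a 30.8 kcal/mol barrier in free energy (low modes after Grimme, 1 atm) above the reactant at its lowest located minimum at ωB97M-V/def2-TZVP//B3LYP-D3(BJ)/def2-SVP in the gas phase. Then comes the standard state. Change it, and the harmonic count stands at a 30.7 kcal/mol barrier in free energy (harmonic, 1 M) above the reactant at its lowest located minimum at ωB97M-V/def2-TZVP//B3LYP-D3(BJ)/def2-SVP in the gas phase. With the low modes handled by that same recipe, the figure for this standard state is a 30.8 kcal/mol barrier in free energy (low modes after Grimme, 1 M) above the reactant at its lowest located minimum at ωB97M-V/def2-TZVP//B3LYP-D3(BJ)/def2-SVP in the gas phase.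

Finally, where does the count begin? The step begins from a single molecule, so there are no two partners and no complex between them to count from. One further starting point remains, the end of the path on the side of the ring. Counted from there, the step has a 33.4 kcal/mol barrier in electronic energy above the minimum at the reactant end of the path at ωB97M-V/def2-TZVP//B3LYP-D3(BJ)/def2-SVP in the gas phase.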